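The bonds to be made and broken stand in `FC(F)(F)c1ccc(/[CH:2]=[CH:4]/[CH2:8][N:3]=[N+:1]=[N-:7])cc1>>FC(F)(F)c1ccc([C@@H:2]([N:7]=[N+:1]=[N-:3])[CH:4]=[CH2:8])cc1`: N7-C2 is made and N3-C8 is broken. As drawn, from left to right, this step is a [3,3]-sigmatropic shift of an allylic azide (Winstein rearrangement). The reactant has a three-carbon chain, C2, C4 and C8, with a benzene ring on C2 and the azide group on C8. The ring bears a trifluoromethyl group on the carbon across from the one bonded to C2. C2 and C4 each carry one hydrogen, and the double bond between them is drawn trans, with the ring and C8 on opposite sides. C8 is a methylene carbon bonded to N3. The azide group runs N3, N1, N7: N3 is the nitrogen attached to carbon, N1 is the central nitrogen with the formal positive charge, and N7 is the terminal nitrogen with the formal negative charge. Counted along the bonds, the atoms taking part form an open chain of six: N7, N1, N3, C8, C4, C2. Its two ends, N7 and C2, are the atoms that become bonded, and N3-C8 is the middle bond of that chain. C8-C4 rises to a double bond and C4-C2 drops to a single bond. Both nitrogen-nitrogen bonds are drawn double on each side of the arrow. In the product, C2 bears four different groups, namely its hydrogen, the benzene ring, C4 and the azide group through N7, and it is drawn as one configuration. C8 is now the terminal methylene carbon of a vinyl group, N7 is the nitrogen attached to carbon, and N3 is the terminal nitrogen with the formal negative charge. Gas phase, electronic energies, barriers from the reactant at its lowest located minimum; the geometries come from B3LYP-D3(BJ)/def2-SVP. 25.7 kcal/mol at B3LYP-D3(BJ)/def2-SVP, 23.3 kcal/mol at B3LYP-D3(BJ)/def2-TZVP: this step's barrier moves by -2.4 kcal/mol between the two. Eight of ten of the 54 steps of its class computed alike show a move between -2.6 kcal/mol and -1.6 kcal/mol, with a median of -2.3 kcal/mol: this step lies inside that span. For a next step of this class computed alike: add the class's median to the barrier at B3LYP-D3(BJ)/def2-SVP and allow for 0.7 kcal/mol: in eight of ten or more of these steps the sum lay that near the barrier at B3LYP-D3(BJ)/def2-TZVP. For this step the sum is 23.4 kcal/mol and the barrier at B3LYP-D3(BJ)/def2-TZVP 23.3 kcal/mol: 0.1 kcal/mol apart, within the allowance; with nothing added the two barriers lie 2.4 kcal/mol apart; this step is itself among the 54 steps counted.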